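A trifluoromethyl group sits on one end of a diene, and a chain running through an oxygen atom ties the other end of that diene to a terminal alkene: `FC(F)(F)/[CH:1]=[CH:8]/[CH:2]=[CH:9]/COC[CH:5]=[CH2:6]>>FC(F)(F)[C@@H:1]1[CH2:6][C@H:5]2COC[C@@H:9]2[CH:2]=[CH:8]1`. The step drawn here, read from left to right, is an intramolecular Diels-Alder reaction.

Read along the labels. The diene runs C1, C8, C2, C9. C1 is an outer carbon of it and carries the trifluoromethyl group and one hydrogen. C8 and C2 are the inner carbons, each with one hydrogen and nothing else. C9, the other outer carbon, carries the tether: a methylene group, the oxygen atom, a second methylene group, and then C5. C5 is the inner carbon of the alkene, and C6 is a bare methylene end. So the tether joins C9 to C5 through three atoms. The oxygen atom stays an ether link between its two methylene groups, and the three fluorines stay on their carbon.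

Now the bonds. C9-C5 forms and C1-C6 forms. C2-C8 rises to a double bond. C9-C2 drops to a single bond, C8-C1 drops to a single bond, and C5-C6 drops to a single bond. The drawn product has a six-membered carbon ring fused to a five-membered ring that holds the oxygen atom, and the trifluoromethyl group stands on the six-membered ring. For a synthetic chemist this is one open chain in and two rings out.

Before any number, the ground rules: the level is B3LYP-D3(BJ)/def2-SVP in the gas phase, the energies are given in electronic energy and a barrier is counted from the minimum at the reactant end of the path, unless something else is named, and by bond order is meant the Wiberg bond order in the IAO basis.

The atoms to watch are C9 and C5, and C1 and C6, the two pairs that have to bond. In the calculation, the point at 1% of the stretch of the path in which the bonds change has an electronic energy at B3LYP-D3(BJ)/def2-SVP in the gas phase of 9.8 kcal/mol above the minimum at the reactant end of the path, with 2.66 Å for C9-C5 (bond order 0.05), 2.82 Å for C1-C6 (0.05).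

How high is the climb? The calculation puts it at a barrier of 17.8 kcal/mol at B3LYP-D3(BJ)/def2-SVP in the gas phase, in electronic energy, above the minimum at the reactant end of the path. Beside it stands a barrier of 22.6 kcal/mol at ωB97M-V/def2-TZVP//B3LYP-D3(BJ)/def2-SVP in the gas phase, in electronic energy, above the minimum at the reactant end of the path.

Where does the transition state lie? 48% of the stretch of the path in which the bonds change lies before the transition state. At the transition state the two forming bonds stand, on average, at 34% of their change in bond order; under 40% counts as early and over 60% as late, so it is early; the per cent of the stretch measures something else, the place on the way. The path runs in one stage.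

Back to the two pairs of atoms, at C9-C5 and C1-C6, where the new rings close: the point at 48% of the stretch of the path in which the bonds change has an electronic energy at B3LYP-D3(BJ)/def2-SVP in the gas phase of 17.8 kcal/mol above the minimum at the reactant end of the path, with 2.18 Å for C9-C5 (bond order 0.34), 2.33 Å for C1-C6 (0.33). The point at 48% of that stretch is not the path's end: its energy stands 55.7 kcal/mol above the minimum at the product end of the path. The step comes out at a reaction energy of -37.9 kcal/mol at B3LYP-D3(BJ)/def2-SVP in the gas phase, in electronic energy, between the minima at the two ends of the path.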